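Which bonds are made and broken in `COc1ccc(/[CH:8]=[N+:4](/C)[O-:3])cc1.C[C:7]#[CH:5]>>COc1ccc([C@@H:8]2[N:4](C)[O:3][CH:5]=[C:7]2C)cc1`, and what barrier does this step carry?

As drawn, from left to right, this step is a 1,3-dipolar cycloaddition of a nitrone to an alkyne.

The bonds to be made are C8-C7 and O3-C5, and neither exists in the reactants. No bond drawn in the reactants breaks: C8-N4 drops to a single bond and C7-C5 drops to a double bond. The nitrone `COc1ccc(/[CH:8]=[N+:4](/C)[O-:3])cc1` supplies three of the reacting atoms. C8 bears one hydrogen and a phenyl ring that carries a methoxy group para to C8. N4 bears a methyl group and the formal positive charge, and O3 bears the formal negative charge. The alkyne `[CH:5]#[C:7]C` supplies the other two reacting atoms: C5 is its terminal carbon and bears one hydrogen, while C7 bears a methyl group. As drawn, C8 bonds to the methyl-bearing carbon C7, and O3 bonds to the hydrogen-bearing carbon C5. The product `COc1ccc([C@H:8]2[C:7](C)=[CH:5][O:3][N:4]2C)cc1` is a five-membered ring with the atoms in the order C8, N4, O3, C5, C7, and it has no formal charge on N4 or O3. In it, N4 has three single bonds, to C8, to O3 and to its methyl group. C8 carries four different substituents, namely hydrogen, the aryl ring, N4 and C7, and is drawn with a defined configuration.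

Each barrier stands above the separated molecules; the barriers told here are electronic energies, all at B3LYP-D3(BJ)/def2-SVP; the geometries are those optimised in the gas phase, and a solvent model enters by single-point energies on them.

For this step the calculation gives a barrier of 13.9 kcal/mol in the gas phase and of 17.8 kcal/mol in a conductor-like polarizable continuum model of acetonitrile: a change of +3.9 kcal/mol.

Taking the 473 counted steps of the class together, this change of medium moves the barrier by +3.8 kcal/mol in the median; +2.3 kcal/mol to +5.1 kcal/mol covers eight of ten steps; this step, itself counted, lies within that span.

As for a further step of this class, its barrier in the gas phase plus 3.8 kcal/mol stands for the one in the conductor-like model of acetonitrile, the margin being 1.5 kcal/mol, the span's greatest distance from the median; the margin is as wide as the shift scatters in the class and says nothing of a model's accuracy.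

This step's barrier by the rule is 13.9 kcal/mol plus 3.8 kcal/mol, which is 17.7 kcal/mol; computed in the conductor-like model of acetonitrile, the barrier is 17.8 kcal/mol, and that leaves 0.1 kcal/mol, inside the margin; with nothing added the gap would be 3.9 kcal/mol.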